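`C/[N:1]=[N+:9](\C)[N-:5]C(=O)C(F)(F)F.C/[CH:6]=[CH:8]/OC(F)(F)F>>C[N:1]1[N:9](C)[N:5](C(=O)C(F)(F)F)[C@@H:6](C)[C@@H:8]1OC(F)(F)F`

`CC(=O)[N-:5]/[N+:9](C)=[N:1]/C.C/[CH:6]=[CH:8]/OC(F)(F)F>>CC(=O)[N:5]1[N:9](C)[N:1](C)[C@@H:8](OC(F)(F)F)[C@@H:6]1C`

Taken from left to right as drawn, the one reaction is a 1,3-dipolar cycloaddition of an azimine to an alkene and so is the other.

Both reactions have the same alkene on the left-hand side, with a methyl group on C6 and a trifluoromethoxy group on C8, and the same chain of three nitrogens, N1, N9 and N5, with one methyl group on N1 and another on N9. The left-hand side of the trifluoroacetyl member and of the acetyl member holds two separate molecules: the azimine, drawn with a double bond N1-N9, a formal positive charge on N9 and a formal negative charge on N5, and the alkene, with its double bond C8-C6. The right-hand side of each holds one molecule, built on a saturated five-membered ring of three nitrogens and two carbons. N1-C8 and N5-C6 are the two new bonds. N1-N9 drops to a single bond, C8-C6 drops to a single bond, and the formal charges are gone. The one group that is changed stands on N5: a trifluoroacetyl group in the trifluoroacetyl member, an acetyl group in the acetyl member. On the left-hand side its carbonyl carbon is bonded to the negatively charged end of the azimine; on the right-hand side that carbon is bonded to the ring atom N5, which carries the new bond N5-C6. The group thus sits directly on an atom whose bonds change. The two groups differ on the carbon attached to the carbonyl carbon, which bears three fluorines in the trifluoroacetyl member and three hydrogens in the acetyl member.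

Structures are not part of the comparison: reactants and products are the gas-phase ones in both media; only the medium changes; the reaction energies stay electronic and at B3LYP-D3(BJ)/def2-SVP; for both members the reaction energy is taken between the separate, relaxed molecules of the two sides, right-hand side less left-hand side; lower means further towards the negative; at 1.0 kcal/mol or less apart, two reaction energies are too close to call.

For the reaction energy in the gas phase the calculation returns -50.2 kcal/mol for the trifluoroacetyl member and -46.3 kcal/mol for the acetyl member, so that the trifluoroacetyl member lies 3.9 kcal/mol lower.

In a conductor-like polarizable continuum model of toluene the reaction energy of the trifluoroacetyl member is -46.3 kcal/mol and that of the acetyl member -44.5 kcal/mol; the difference comes to 1.8 kcal/mol, and the lower value belongs to the trifluoroacetyl member.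

The difference, the acetyl member's reaction energy less the trifluoroacetyl member's, is what a formal exchange would cost or give: the acetyl member's reaction forwards together with the trifluoroacetyl member's backwards.

The trifluoroacetyl member's reaction energy shifts by +3.9 kcal/mol between the gas phase and the conductor-like model of toluene; the acetyl member's shifts by +1.8 kcal/mol; the difference was +3.9 kcal/mol and becomes +1.8 kcal/mol: a change of 2.1 kcal/mol.

For 289 pairs from 214 reactions of the class, one reaction energy shifts by 3.3 kcal/mol and a pair's difference by 0.5 kcal/mol (median sizes); in eight pairs out of ten the difference changes by 0.9 kcal/mol at most; a lower member can be named in the gas phase in 224 pairs: in the conductor-like model of toluene the same member is lower in 207, the other in none, and the call is too close in 17; that count includes this pair.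

For a pair of the class that was not counted, estimate the difference in the conductor-like model of toluene by the one in the gas phase; eight times out of ten the two lie within 0.9 kcal/mol; in 207 of the 224 ranked pairs the lower member stays the same; the 0.5 kcal/mol of a difference compares with 3.3 kcal/mol for a reaction energy on its own: at least double; whether the continuum model is right in itself, these counts do not say.

This pair: a change of 2.1 kcal/mol in the difference, outside the 0.9 kcal/mol that covers eight pairs in ten; the ranking is the same both times: the trifluoroacetyl member lies lower in the gas phase and in the conductor-like model of toluene.

How often such an estimate holds was counted on some computed cases of the class; for further cases it may hold less often.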